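I start with what the forecaster could see: two drawn molecules, the drawn product, the list of bonds that change, and the question. It could not see a single computed length or energy.

I read the same drawings. Partner A is `C[N-:1][N+:3]#[C:4]C(C)=O`, which bears N1, N3 and C4, and partner B is `[CH:7]#[C:2]C#N`, which bears C2 and C7. N1 carries a methyl group and the formal negative charge. C4 carries an acetyl group. C2 carries a cyano group, and C7 carries only a hydrogen. The product is `CC(=O)[c:4]1[n:3][n:1](C)[cH:7][c:2]1C#N`, a five-membered ring. C4-C2 forms. N1-C7 forms. Nothing is marked as breaking.

Now the forecaster's reasoning, kept short. The forecaster reasoned that N1 should be the nucleophilic end of partner A. It reasoned that C7 should be the electrophilic carbon of partner B. The nitrogen-carbon contact was therefore expected to be the shorter of the two at the saddle point. The forecaster thought that the acetyl group would temper C4, and that the cyano-bearing C2 would be the poorer target. The carbon-carbon contact should then be the longer one. For the height, the forecaster argued that the cyano group would outweigh the acetyl group's damping, so that a low barrier should result. The forecaster expected a strongly downhill reaction, so the transition state should come early, with both new bonds still long.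

That is the forecast. I move on to the geometry. The optimised saddle point has a single imaginary frequency of 327i cm-1. I take the carbon-carbon contact and find a C4-C2 distance of 2.54 Å at the transition state. On that length, the forecast of 2.35 Å for C4-C2 was 0.19 Å too short. The other contact comes next, with an N1-C7 distance of 2.15 Å. The forecast of 2.20 Å for N1-C7 was 0.05 Å too long, which counts as a hit.

How far along are the bonds? I need a definition here: by bond order is meant the Wiberg bond order in the IAO basis, by charge the IAO charge, at B3LYP-D3(BJ)/def2-SVP. With that settled, C4-C2 has covered 12% of the way to its product bond order at the transition state, and N1-C7 has covered 20% of the way to its product bond order. I also note that the two forming bonds have made 16% of their change in bond order on average. As for where the saddle point lies on the path, the blind forecast that the transition state would be early holds: the saddle point is early.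

Now the energies. One convention to fix: unless something else is named, an energy here is an electronic energy with zero-point energy at M06-2X/def2-TZVP on geometries from B3LYP-D3(BJ)/def2-SVP in the gas phase, and a barrier is counted from the separated molecules. I look at the two ends of the reaction, and the calculation returns a reaction energy of -107.6 kcal/mol in electronic energy with zero-point energy between the separate, relaxed molecules of the two sides at M06-2X/def2-TZVP//B3LYP-D3(BJ)/def2-SVP in the gas phase. What does it cost to reach the saddle point? I split the cost between the partners: the 9.4 kcal/mol of electronic energy to distort partner A, the 6.3 kcal/mol of electronic energy to distort partner B and the electronic interaction energy of -14.3 kcal/mol between them add up to the barrier of 1.4 kcal/mol in electronic energy above the separated molecules at B3LYP-D3(BJ)/def2-SVP in the gas phase. That is one method's view, and the remaining one is the number the forecast aimed at. There I find a barrier in electronic energy with zero-point energy above the separated molecules at M06-2X/def2-TZVP//B3LYP-D3(BJ)/def2-SVP in the gas phase that comes to 7.9 kcal/mol. Regarding the height, the blind forecast of 10.0 kcal/mol for the barrier in electronic energy with zero-point energy above the separated molecules at M06-2X/def2-TZVP//B3LYP-D3(BJ)/def2-SVP in the gas phase was 2.1 kcal/mol too high.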